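A: Start with the drawing, `[H]/N=[C:3](/[NH2:6])[C@H:7](C)[C:8]#C`. C3 is the amidine carbon: it carries an imine nitrogen with its hydrogen, the amino group N6, and the carbon C7. C7 bears a hydrogen, a methyl group and the ethynyl group, whose inner carbon is C8.

B: And the products?

A: `C[CH:7]=[C:3]=N` and `C#[C:8][NH2:6]`. The amino nitrogen ends up on the alkyne carbon, and C3 becomes the middle atom of a cumulated chain. Read bond by bond: N6-C8 forms, C7-C8 breaks, C3-N6 breaks. C7-C3 rises to a double bond.

B: So C3, N6, C8 and C7 close a loop. At the transition state the reacting atoms form a ring of four atoms.

A: Yes. A forecaster who saw only the structures reasoned that such a tight cyclic arrangement gives poor overlap. It reasoned that the two fragments are much less stable than the amidine, so the barrier should be large.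

B: What sequence was pictured?

A: The forecaster pictured the lone pair on N6 reaching toward C8 as the opening move. The cleavage at C3 was expected to trail that new contact. The forecaster argued that high-lying products should put the saddle past the midpoint, close to them in character. It also thought that the descent would pass through a still cyclic region ahead of the final separation, so the path should run in two stages through one saddle.

B: Then let us walk the path. Conventions, please.

A: For the energies, what follows is electronic energy at B3LYP-D3(BJ)/def2-SVP in the gas phase wherever nothing else is named, with each barrier counted from the minimum at the reactant end of the path. For the bonding, the bond orders are of Wiberg's kind, in the IAO basis.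

B: Where do the three bonds stand at the start of the stretch?

A: Look at the distance from the amino nitrogen to the alkyne carbon there: 1% into the stretch of the path in which the bonds change, the electronic energy at B3LYP-D3(BJ)/def2-SVP in the gas phase stands at 35.2 kcal/mol above the minimum at the reactant end of the path; N6-C8 is 2.18 Å long (bond order 0.08), C7-C8 is 1.49 Å long (1.02), C3-N6 is 1.40 Å long (1.08).

B: Which bond moves next?

A: Along the path N6-C8 changes before C7-C8, and along the path C7-C8 changes before C3-N6.

B: That touches the forecast.

A: On the sequence of the two nitrogen bonds, the blind forecast that N6-C8 would change before C3-N6 along the path holds: along the path C3-N6 lags behind N6-C8.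

B: Where is the saddle?

A: In the calculation, the transition state comes at 54% of the stretch of the path in which the bonds change. The blind forecast that the transition state would be late holds: judged by how far the bond changes have come, the transition state is late.

B: How high is it?

A: The top of the path corresponds to a barrier in electronic energy above the minimum at the reactant end of the path at B3LYP-D3(BJ)/def2-SVP in the gas phase that comes to 91.2 kcal/mol. A single point on the same geometry yields a barrier in electronic energy above the minimum at the reactant end of the path at ωB97M-V/def2-TZVP//B3LYP-D3(BJ)/def2-SVP in the gas phase that comes to 96.6 kcal/mol.

B: And against the blind number?

A: Stated plainly, the blind forecast of 62.0 kcal/mol for the barrier in electronic energy above the minimum at the reactant end of the path at B3LYP-D3(BJ)/def2-SVP in the gas phase came out 29.2 kcal/mol too low.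

B: What remains of the link between C3 and N6 at the saddle?

A: The relevant comparison is that at the transition state, C7-C8 is further along than C3-N6.

B: Does the path have an intermediate?

A: Regarding its shape, the blind forecast that the path would run in two stages holds: the path runs in two stages through a single transition state, with no minimum between them.

B: Then show me the far end, with an eye on the bond from the amidine carbon to the nitrogen.

A: There the two fragments are recognisable: 100% into the stretch of the path in which the bonds change, the electronic energy at B3LYP-D3(BJ)/def2-SVP in the gas phase stands at 60.6 kcal/mol above the minimum at the reactant end of the path; N6-C8 is 1.34 Å long (bond order 1.18), C7-C8 is 3.09 Å long (0.00), C3-N6 is 2.13 Å long (0.15).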